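Look at the groups on the reacting atoms in `c1coc([C:1]([CH:7]=[CH2:4])=[O:9])c1.C1C[CH:8]=[CH:2]O1>>c1coc([C:1]2=[CH:7][CH2:4][C@@H:8]3CCO[C@@H:2]3[O:9]2)c1`. Take the ketone. C1 is the carbonyl carbon, double-bonded to O9, with a furan ring on one side and a vinyl group on the other. That vinyl group runs from C7, which is bonded to C1 and carries one hydrogen, out to C4, a terminal methylene. So O9, C1, C7 and C4 make four atoms in a row, with a double bond at each end of the row. The furan ring stays on C1 and keeps all its bonds through the step.

The partner is a dihydrofuran, a five-membered ring holding one oxygen and one carbon-carbon double bond. C2 is the alkene carbon bonded directly to the ring oxygen, and C8 is the other alkene carbon, bonded to a ring methylene.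

Now follow the atoms into the product. C4 joins C8 and O9 joins C2, so a new six-membered ring closes through O9, C1, C7, C4, C8 and C2. Two bonds form and none breaks as drawn. In the product the furan-bearing carbon C1 has a double bond to C7 and a single bond to O9. The five-membered ring of the partner is still there, fused to the new ring along C8-C2. C2 now carries two oxygens, O9 and the ring oxygen, along with one hydrogen.

At the saddle point the reacting atoms form a ring of six atoms, and the shape is endo. How high is the climb to that saddle point?

Energies are electronic, at B3LYP-D3(BJ)/def2-SVP; the barrier is counted from the complex of the two partners; each number in a solvent rests on single points at the gas-phase geometries and is set against the gas phase; 0.5 kcal/mol or less counts as about the same.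

For this step the calculation gives a barrier of 17.7 kcal/mol in the gas phase.

In the conductor-like model acetonitrile lowers the barrier by 1.7 kcal/mol and toluene lowers it by 0.9 kcal/mol.

In SMD acetonitrile lowers the barrier by 2.0 kcal/mol and toluene lowers it by 0.9 kcal/mol.

The conductor-like model and SMD lie within 0.5 kcal/mol of each other in the barrier, for each solvent.

By charge is meant the IAO charge.

Here the labelled atoms are C1, C7 and C4 of the ketone's chain with its oxygen O9, and C8 and C2 of the dihydrofuran double bond; at them C4-C8 and O9-C2 form, C7-C1 rises to a double bond, and C4-C7, C1-O9 and C8-C2 each drop to a single bond.

The labelled atoms bear about as much charge, whatever its sign, at the transition state as at the reactant end of the path.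

Take 100 steps computed alike whose labelled atoms bear about as much charge, signs aside, at the transition state: acetonitrile in the conductor-like model lowers the barrier in 51 of them, leaves it about the same in 33 and raises it in 16; this step is among the 51 with the lower barrier; in SMD acetonitrile lowers this step's barrier.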